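The hydrogen member: `C[SiH:1](C)[CH2:7][CH:4]=[O:5]>>C[SiH:1](C)[O:5][CH:4]=[CH2:7]`. The pentafluorophenyl member: `C[SiH:1](C)[CH2:7][C:4](c1c(F)c(F)c(F)c(F)c1F)=[O:5]>>C[SiH:1](C)[O:5][C:4](c1c(F)c(F)c(F)c(F)c1F)=[CH2:7]`. As drawn, from left to right, either reaction is a 1,3-shift of a silyl group from carbon to oxygen.

Both reactions share one four-atom chain, Si1, C7, C4 and O5, and one migrating group: a silicon atom that carries two methyl groups and one hydrogen atom, and that keeps all three through the reaction. In each reactant Si1 is bonded to the methylene carbon C7, C7 is bonded to the carbonyl carbon C4, and C4 is double-bonded to the carbonyl oxygen O5. In both reactions the Si1-O5 bond forms and the Si1-C7 bond breaks; C4-O5 drops to a single bond and C7-C4 rises to a double bond. The hydrogen member starts from an aldehyde, with one hydrogen atom on C4. The pentafluorophenyl member starts from a ketone, with a benzene ring on C4 whose five remaining ring positions each bear a fluorine atom. That substituent on C4 is the one group changed between the members. C4 is directly bonded to C7, the atom that parts from silicon, and to O5, the atom that takes silicon up; no bond to the group on C4 forms or breaks, and the group stays on C4. Each product is a silyl enol ether: O5 joins Si1 to C4, and C7 is now a terminal methylene group, double-bonded to C4.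

At 1.0 kcal/mol or less a gap counts as too close to call; both levels use one set of geometries, optimised at B3LYP-D3(BJ)/def2-SVP; the barriers are given in electronic energy, in the gas phase; the two barriers have the same kind of zero: the reactant at its lowest located minimum. For the hydrogen member the barrier at B3LYP-D3(BJ)/def2-SVP is 35.0 kcal/mol, for the pentafluorophenyl member it is 36.3 kcal/mol: the hydrogen member has the lower barrier, by 1.3 kcal/mol. At B3LYP-D3(BJ)/def2-TZVP the barrier is 33.9 kcal/mol for the hydrogen member and 34.7 kcal/mol for the pentafluorophenyl member: the two lie 0.8 kcal/mol apart, too close to call. Between B3LYP-D3(BJ)/def2-SVP and B3LYP-D3(BJ)/def2-TZVP the two barriers move by -1.1 kcal/mol (the hydrogen member) and -1.6 kcal/mol (the pentafluorophenyl member); the pentafluorophenyl member's barrier less the hydrogen member's makes a gap of +1.3 kcal/mol before the change and of +0.8 kcal/mol after, a move of 0.5 kcal/mol. Over 196 counted pairs, made of 185 reactions of this class, a barrier's move has a median size of 1.6 kcal/mol, a gap's move one of 0.4 kcal/mol, and eight of ten gaps move by no more than 0.7 kcal/mol; of the 127 pairs whose gap is called at B3LYP-D3(BJ)/def2-SVP, the order at B3LYP-D3(BJ)/def2-TZVP is the same in 115, the reverse in none and too close to call in 12; this pair is one of those counted. Should a further pair of this class come up, what the gap is at B3LYP-D3(BJ)/def2-SVP serves as the estimate at B3LYP-D3(BJ)/def2-TZVP, and eight of ten stay within 0.7 kcal/mol of that; against a gap's 0.4 kcal/mol, a barrier's own median move is 1.6 kcal/mol: twice as much or more; the 0.7 kcal/mol comes from the spread of the gaps' moves and says nothing of the error of either level. For this pair the gap's move is 0.5 kcal/mol: within the 0.7 kcal/mol that covers eight cases of ten; the order of the two is called at B3LYP-D3(BJ)/def2-SVP and too close to call at B3LYP-D3(BJ)/def2-TZVP.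

How often such an estimate holds was counted on some computed cases of the class; for further cases it may hold less often.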